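`[CH3:5][OH:9].CC(C)(c1cccc(Cl)c1)[CH:6]=[O:2]`

Two bonds have to be made, H5-C6 and H9-O2, and two have to be broken, H5-C5 and O9-H9, in this reaction: `[CH3:5][OH:9].CC(C)(c1cccc(Cl)c1)[CH:6]=[O:2]>>[CH2:5]=[O:9].CC(C)(c1cccc(Cl)c1)[CH2:6][OH:2]`. Read the way a synthetic chemist reads a scheme, that is a transfer hydrogenation with nothing added: no metal, no base, no acid, only the two molecules.

On the left stands the small alcohol `[CH3:5][OH:9]`: one carbon, C5, carrying H5 and two further hydrogens and joined to O9, which carries H9. Beside it stands the aldehyde `CC(C)([CH:6]=[O:2])c1cccc(Cl)c1`. Its carbonyl carbon is C6 and its carbonyl oxygen is O2. C6 hangs on a carbon with two methyl groups and a phenyl ring, and that ring bears a chlorine meta to the point of attachment.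

Now the two hydrogens. H5 starts on C5 and ends on C6, carbon to carbon. H9 starts on O9 and ends on O2, oxygen to oxygen. C5-O9 rises to a double bond, and the small alcohol has become `C=O`. C6-O2 drops to a single bond, and the aldehyde has become the primary alcohol `CC(C)(CO)c1cccc(Cl)c1`. Each side of the arrow holds one alcohol and one carbonyl compound: the two functions have swapped places between the two carbon skeletons. Those skeletons stay as drawn, and the chlorine and the ring take no part in the bond changes. All six changes belong to a single step, passing one saddle point. How high is that saddle point above the pair of molecules?

No structure was relaxed in a solvent: each number there rests on single points at the gas-phase geometries and is set against the gas phase; energies are electronic, at B3LYP-D3(BJ)/def2-SVP, the barrier counted from the complex of the two partners; 0.5 kcal/mol or less counts as about the same.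

For this step the calculation finds a barrier of 31.8 kcal/mol in the gas phase.

The conductor-like model lowers the barrier by 0.1 kcal/mol in acetonitrile and leaves it unchanged to the tenth of a kcal/mol in toluene: both count as about the same as in the gas phase.

SMD lowers the barrier by 0.7 kcal/mol in acetonitrile and lowers it by 0.3 kcal/mol in toluene: the second counts as about the same as in the gas phase.

Between the conductor-like model and SMD the barrier differs most for acetonitrile: by 0.6 kcal/mol, SMD's being the lower.

By charge is meant the IAO charge.

The named atoms are C5, H5, O9 and H9 of the small alcohol and C6 and O2 of the aldehyde group; at them H5-C6 and H9-O2 form, H5-C5 and O9-H9 break, C5-O9 rises to a double bond and C6-O2 drops to a single bond.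

At the transition state the named atoms bear 0.28 e less charge, signs aside, than at the reactant end of the path.

Of every 100 steps computed alike whose named atoms bear over 0.10 e less charge, signs aside, at the transition state, acetonitrile in the conductor-like model lowers the barrier in 30, leaves it about the same in 35 and raises it in 35: this step is one of the 35 with about the same barrier; in SMD acetonitrile lowers this step's barrier.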